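`FC(F)(F)[C:5]#[N+:6][O-:8].CO[C:9]1=[CH:1]CCC1=O`

The trifluoromethyl group stands on C5, the carbon end of the nitrile oxide `FC(F)(F)[C:5]#[N+:6][O-:8]`. In this molecule C5 is triply bonded to N6, and N6, which has a formal positive charge, carries O8, which has a formal negative charge. The other reactant, `CO[C:9]1=[CH:1]CCC1=O`, is a cyclopentenone: a five-membered carbocycle with a ketone group and one carbon-carbon double bond, which joins C9 to C1. C9 stands next to the carbonyl carbon and carries a methoxy group, attached through its oxygen, and it has no hydrogen. C1 carries one hydrogen and is joined to a ring methylene group, and a second methylene group links that one to the carbonyl carbon.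

The whole change is written `FC(F)(F)[C:5]#[N+:6][O-:8].CO[C:9]1=[CH:1]CCC1=O>>CO[C@:9]12C(=O)CC[C@H:1]1[O:8][N:6]=[C:5]2C(F)(F)F`. Two bonds form between the reactants: C5-C9 is one new bond, and O8-C1 is the other. C5-N6 drops to a double bond, and C9-C1 drops to a single bond. The reacting atoms C5, N6, O8, C1 and C9 make up a ring of five atoms.

The product, `CO[C@:9]12C(=O)CC[C@H:1]1[O:8][N:6]=[C:5]2C(F)(F)F`, is a bicycle in which this new ring shares the edge between C1 and C9 with the original carbocycle. The trifluoromethyl group stays on C5, which is now a ring member next to N6. The methoxy group stays on C9, whose other neighbours in the product are the carbonyl carbon, C1 and C5. The ketone group remains in the carbocycle, directly beside C9. C1 keeps its hydrogen and its methylene neighbour, and the two methylene groups stay in the carbocycle.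

For this reaction's class there is a card, counted over 31 reactions that we computed ourselves; as drawn, each is a 1,3-dipolar cycloaddition of a nitrile oxide to an alkene, and each has a path that joins its two ends; all of them pair a nitrile oxide with a cyclic enone, come from parent structures in which the group on the nitrile oxide's carbon and the group on the double-bond carbon beside the carbonyl carbon of the cyclopentenone are varied, and have 13 to 17 non-hydrogen atoms in all. A barrier counts from the separated molecules; all energies are electronic, at ωB97M-V/def2-TZVP//B3LYP-D3(BJ)/def2-SVP in the gas phase. Eight of ten barriers of the card lie between 7.8 kcal/mol and 14.8 kcal/mol; the median is 11.9 kcal/mol. With each member left out in turn, the median of the others misses its barrier by 2.2 kcal/mol on the mean and comes within two kcal/mol for 58% of them. Left out in its turn, this reaction is given 11.7 kcal/mol. The calculation gives a barrier of 15.7 kcal/mol. Against the card's middle eight tenths this barrier lies over the span's upper end. At 4.0 kcal/mol too low, the estimate's miss is larger than the card's mean error of 2.2 kcal/mol. At the saddle point, C5-C9: between 2.10 Å and 2.29 Å in eight of ten of the card's reactions, 2.20 Å by the card's estimate, 2.32 Å in the calculation; O8-C1: between 2.11 Å and 2.58 Å in eight of ten of the card's reactions, 2.41 Å by the card's estimate, 2.18 Å in the calculation. Judged by how far the bond changes have come, the transition state is early.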